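`C/[N:1]=[CH:3]/[CH:2]=[CH:7]\[O:5][C:4](=O)c1ccc([N+](=O)[O-])cc1>>C[N:1](/[CH:3]=[CH:2]\[CH:7]=[O:5])[C:4](=O)c1ccc([N+](=O)[O-])cc1`

`C[Si](C)(C)C[C:4](=O)[O:5]/[CH:7]=[CH:2]\[CH:3]=[N:1]\C>>C[Si](C)(C)C[C:4](=O)[N:1](C)/[CH:3]=[CH:2]\[CH:7]=[O:5]`

The two reactions drawn here belong to one class: read from left to right, each is a 1,5-shift of an acyl group from oxygen to nitrogen.

The single change between the two structures lies on the acyl carbon C4: in the 4-nitrophenyl member C4 carries a benzene ring with a nitro group para to the point of attachment, and in the (trimethylsilyl)methyl member it carries a methylene group bonded to a silicon atom with three methyl groups. This group stands directly on C4, an atom that gains one bond and loses another. All other atoms are common to the two reactants. Each reactant is an enol ester: the ester oxygen O5 is bonded to C4, which also carries a carbonyl oxygen, and to the vinyl carbon C7. C7 is doubly bonded to C2, C2 is singly bonded to C3, and C3 is doubly bonded to the imine nitrogen N1, which bears a methyl group. In both reactions N1-C4 forms and O5-C4 breaks. The acyl group passes from O5 to N1. Along the chain, N1-C3 drops to a single bond, C3-C2 rises to a double bond, C2-C7 drops to a single bond and C7-O5 rises to a double bond. Each product is a tertiary amide: N1 carries the methyl group, the acyl group and the alkene carbon C3, and the chain ends at C7 as an aldehyde carbon with O5 as its oxygen.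

Both kinds of energy rest on the geometries computed at B3LYP-D3(BJ)/def2-SVP, and the harmonic frequencies are computed there too; which barrier is the lower is said only for gaps over 1.0 kcal/mol; the two barriers have the same kind of zero: the reactant at its lowest located minimum; the level B3LYP-D3(BJ)/def2-SVP and the gas phase apply to every barrier here; 298.15 K and 1 atm, ideal gas, are the conditions of the free energies. In electronic energy the barrier is 11.0 kcal/mol for the 4-nitrophenyl member and 13.7 kcal/mol for the (trimethylsilyl)methyl member; the 4-nitrophenyl member's is the lower by 2.7 kcal/mol. The 4-nitrophenyl member's barrier stands at 13.1 kcal/mol and the (trimethylsilyl)methyl member's at 15.9 kcal/mol in free energy, a gap of 2.8 kcal/mol with the 4-nitrophenyl member as the lower. From electronic energy to free energy the 4-nitrophenyl member's barrier moves by +2.1 kcal/mol and the (trimethylsilyl)methyl member's by +2.2 kcal/mol; the (trimethylsilyl)methyl member's barrier less the 4-nitrophenyl member's makes a gap of +2.7 kcal/mol before the change and of +2.8 kcal/mol after, a move of 0.1 kcal/mol. Taking the counted pairs of the class together, 171 pairs of 150 reactions, by size, the median move is 2.2 kcal/mol for a barrier and 0.4 kcal/mol for a gap, and eight gaps of ten move by 1.0 kcal/mol or less; among the 103 pairs with a called gap in electronic energy the order is the same in free energy for 92, the other way round for none and too close to call for 11; this pair is one of those counted. For a further pair of this class, take the gap in electronic energy as the estimate of the gap in free energy, usually to within 1.0 kcal/mol; a single barrier is another matter: its median move, 2.2 kcal/mol, is at least twice the gap's, 0.4 kcal/mol; these numbers leave aside how near the harmonic treatment comes to the truth. For this pair the gap's move is 0.1 kcal/mol: within the 1.0 kcal/mol that covers eight cases of ten; and the order stands: the lower barrier is the 4-nitrophenyl member's in electronic energy and in free energy.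

How often such an estimate holds was counted on some computed cases of the class; for further cases it may hold less often.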